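I read the drawing before anything else. The reactant is `[H]/N=[C:6](\N)[NH:5]/[C:1](C)=[CH:9]\C`. C6 carries an imino nitrogen, an amino group and N5. N5 bears one hydrogen and sits between C6 and C1. C1 has a methyl group and a double bond to C9. C9 has a hydrogen and a methyl group of its own.

Now the product, `[H]/N=[C:6](\N)[C@@H:9](C)/[C:1](C)=[N:5]\[H]`. C6 keeps its imino and amino nitrogens, but it is now attached to C9. So C6-C9 forms. N5-C6 breaks. N5-C1 rises to a double bond. C1-C9 drops to a single bond. The reacting atoms are C6, N5, C1 and C9, and they make a ring of four atoms at the transition state. I commit to that bookkeeping and go on.

What would one expect from the structures alone? The forecaster reasoned that a four-membered shift gives poor overlap between the departing and the forming bond, so the barrier should be high. The forecaster argued that the two nitrogens on C6 could spread positive charge as N5-C6 stretches, and that this should soften the cost. It reasoned that the fragment of N5, C1 and C9 would take on negative charge shared between its two ends. The forecaster thought the loosening of N5-C6 would drive this polarization, so that bond was expected to be stretched well beyond its resting value. The new bond was expected to be long still, since the forecaster judged that a carbon-carbon bond has further to close. Counted in bond order, the breaking bond should then stand further along than the forming one.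

Now the geometry of the saddle point. The calculation gives 1.96 Å for C6-C9 and 1.55 Å for N5-C6 at the transition state. On the forming bond: the forecast of 2.10 Å for C6-C9 was 0.14 Å too long, which counts as a hit. On the breaking bond: the forecast of 1.90 Å for N5-C6 was 0.35 Å too long.

How far has each bond come? I need a convention here: charges are IAO charges and bond orders are Wiberg bond orders in the IAO basis, at B3LYP-D3(BJ)/def2-SVP on the data set's geometries. The calculation gives a bond order of 0.50 for C6-C9 at the transition state and a bond order of 0.76 for N5-C6. As shares of the change: C6-C9 stands at 51% of its change in bond order, and N5-C6 stands at 32% of its change in bond order. On the two changing bonds: the blind forecast that N5-C6 would be further along than C6-C9 at the transition state does not hold: at the transition state, C6-C9 is further along than N5-C6. The other two ring bonds show a bond order of 1.64 for N5-C1 at the transition state and a bond order of 1.11 for C1-C9. On the whole picture: on average the two forming and breaking bonds stand at 41% of their change in bond order, and the saddle point is central.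

Is charge separated at the saddle point? The calculation finds a charge of 0.33 e on C6 at the transition state, a charge of -0.21 e on N5 and a charge of -0.29 e on C9.

Only now the energies. The convention: barriers are counted from the reactant as the data set optimised it on its own; unless something else is named they are given in electronic energy, in the gas phase, at B3LYP-D3/TZVP. The RGD1 data set reports no path followed from this saddle point at a DFT level; it assigned the saddle point to this reaction with a trained classifier; the energies, at B3LYP-D3/TZVP, are the set's own, and the bond orders and charges are ours, at B3LYP-D3(BJ)/def2-SVP on the set's geometries. How high is the climb? The calculation gives a barrier of 67.6 kcal/mol in electronic energy at B3LYP-D3/TZVP in the gas phase (above the reactant as the data set optimised it on its own). On the barrier: the blind forecast of 42.0 kcal/mol for the barrier in electronic energy at B3LYP-D3/TZVP in the gas phase (above the reactant as the data set optimised it on its own) was 25.6 kcal/mol too low. How do the two sides compare? The calculation gives a reaction energy in electronic energy at B3LYP-D3/TZVP in the gas phase (between the molecules of the two sides, each as the data set optimised it on its own) that comes to -1.9 kcal/mol. For the way back it gives a reverse barrier in electronic energy at B3LYP-D3/TZVP in the gas phase (above the product as the data set optimised it on its own) that comes to 69.5 kcal/mol.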